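In `O=C[C:6]#[N+:9][S-:5].CS[CH:2]=[CH2:4]>>CS[C@@H:2]1[S:5][N:9]=[C:6](C=O)[CH2:4]1`, a formyl group sits on C6 and a methylthio group on C2, and C4 is a terminal methylene. As drawn, from left to right, this step is a 1,3-dipolar cycloaddition of a nitrile sulfide to an alkene.

What stands on each side? The left side holds two molecules: the nitrile sulfide, a chain in which C6 is triply bonded to N9, with the positive formal charge on N9 and the negative one on the terminal S5; and the alkene, with C2 doubly bonded to C4. The right side holds one uncharged molecule with a five-membered ring.

Which bonds are new? Two bonds form, C6-C4 and S5-C2, and they close the ring.

Which bonds are gone? No bond is gone outright: C4-C2 drops to a single bond, and C6-N9, triple on the left, is drawn double on the right.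

What surrounds C2 in the product? It is a stereocentre, bearing a hydrogen, the methylthio group, S5 and C4.

Each reaction energy is taken between the separate, relaxed molecules of the two sides; the energies are electronic, in the gas phase; the geometries come from B3LYP-D3(BJ)/def2-SVP and stay the same at both levels. This step's reaction energy reads -53.6 kcal/mol at M06-2X/def2-TZVP and -59.3 kcal/mol at ωB97M-V/def2-TZVP, a shift of -5.7 kcal/mol. For this class (792 counted steps), the median shift is -6.0 kcal/mol, with eight of ten between -6.6 kcal/mol and -5.3 kcal/mol; among those counted, this step lies inside that span. For a further step in this class, the reaction energy at ωB97M-V/def2-TZVP is estimated as the one at M06-2X/def2-TZVP less 6.0 kcal/mol, give or take 0.7 kcal/mol, as far as that span reaches from the median; the margin tells how well the one level can stand in for the other in this class, not how accurate either is. For this step the rule yields -53.6 kcal/mol less 6.0 kcal/mol, that is -59.6 kcal/mol; the calculation at ωB97M-V/def2-TZVP has -59.3 kcal/mol; the difference, 0.3 kcal/mol, is inside the margin.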